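The hydroxymethyl member: `C[Si](C)(C)[N:3]=[N+:2]=[N-:8].OC[C:6]#[CH:9]>>C[Si](C)(C)[n:3]1[n:2][n:8][c:6](CO)[cH:9]1`

The methyl member: `C[Si](C)(C)[N:3]=[N+:2]=[N-:8].C[C:6]#[CH:9]>>C[Si](C)(C)[n:3]1[n:2][n:8][c:6](C)[cH:9]1`

Taken from left to right as drawn, the one reaction is a 1,3-dipolar cycloaddition of an azide to an alkyne and so is the other.

The single change between the two structures is one group: hydroxymethyl in the hydroxymethyl member, methyl in the methyl member. On the left-hand side of each reaction stand two separate molecules. One is trimethylsilyl azide, an open chain of N3, N2 and N8 with the silicon on N3, a formal plus charge on N2 and a formal minus charge on N8. The other is a terminal alkyne, with C6 triple-bonded to C9 and a hydrogen on C9. On the right-hand side of each reaction stands one molecule, a five-membered ring of N3, N2, N8, C6 and C9. It has two bonds that the left-hand side lacks: N3-C9 and N8-C6. The triple bond between C9 and C6 is gone, as is the drawn double bond between N3 and N2, and so are both formal charges; each of these atom pairs remains joined within the aromatic ring, whose Kekulé form keeps the double bond between N2 and N8. The changed group sits directly on C6, an atom whose bonds change: on the left-hand side on an alkyne carbon, on the right-hand side on a ring carbon bonded to N8 and C9.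

The four reaction energies are electronic energies, computed at B3LYP-D3(BJ)/def2-SVP; lower means more negative or less positive, and a lower member is named only where the two differ by more than 1.0 kcal/mol; both reaction energies are defined alike: the difference between the separate, relaxed molecules of the two sides, with the left-hand side subtracted; the same structures, those optimised in the gas phase, are used in both media.

The reaction energies in the gas phase are -69.8 kcal/mol (the hydroxymethyl member) and -66.1 kcal/mol (the methyl member); the difference comes to 3.7 kcal/mol, and the lower value belongs to the hydroxymethyl member.

For the reaction energy in a conductor-like polarizable continuum model of acetonitrile the calculation returns -69.7 kcal/mol for the hydroxymethyl member and -67.5 kcal/mol for the methyl member; the two differ by 2.2 kcal/mol, with the hydroxymethyl member the lower.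

The difference, the methyl member's reaction energy less the hydroxymethyl member's, is what a formal exchange would cost or give: the methyl member's reaction forwards together with the hydroxymethyl member's backwards.

From the gas phase to the conductor-like model of acetonitrile, +0.1 kcal/mol is the shift of the hydroxymethyl member's reaction energy and -1.4 kcal/mol that of the methyl member's; that takes the difference from +3.7 kcal/mol to +2.2 kcal/mol: a change of 1.5 kcal/mol.

Within the class (420 counted pairs from 327 reactions), this change of medium shifts a reaction energy by 1.2 kcal/mol and the difference within a pair by 0.4 kcal/mol, median sizes; in eight pairs out of ten the difference changes by at most 1.0 kcal/mol; a lower member can be named in the gas phase in 264 pairs: in the conductor-like model of acetonitrile the same member is lower in 215, the other in 1, and the call is too close in 48; this pair was itself counted.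

On a further pair from this class, the difference in the gas phase serves as the estimate in the conductor-like model of acetonitrile, to within 1.0 kcal/mol eight times out of ten; the ranking is kept in 215 of 264 ranked pairs; the 0.4 kcal/mol of a difference compares with 1.2 kcal/mol for a reaction energy on its own: at least double; whether the continuum model is right in itself, these counts do not say.

Carried over unchanged, this pair's difference would be off by 1.5 kcal/mol, outside the 1.0 kcal/mol allowed; the hydroxymethyl member stays the lower member, in the gas phase and in the conductor-like model of acetonitrile.

How often such an estimate holds was counted on some computed cases of the class; for further cases it may hold less often.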